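Before any energy, what does the drawing itself show? It shows `CC[C:4](C)=[N+:2]=[N-:8].c1cncc(C[C:5]#[CH:7])c1>>CC[C@:4]1(C)[N:2]=[N:8][C:5](Cc2cccnc2)=[CH:7]1`. On the left, C4 is the carbon of the diazo group and bears a methyl and an ethyl group. N2 is the middle nitrogen of that group and N8 its end nitrogen. In the alkyne, C7 carries the terminal hydrogen. C5 carries a methylene group, and that group leads to the pyridine ring. Which bonds must be new? C4-C7 forms and N8-C5 forms, so a ring closes through C4, N2, N8, C5 and C7.

As drawn, from left to right, this step is a 1,3-dipolar cycloaddition of a diazo compound to an alkyne.

How high should the barrier be? The forecaster reasoned that the methyl and ethyl groups on C4 would make the dipole more reactive. It reasoned that a cost at the forming C4-C7 bond would roughly cancel that effect. The forecaster judged that the pyridine ring would do little to the barrier. The forecaster expected the unactivated alkyne to put the barrier in the middle range. And what should the step release? The forecaster reasoned that two new sigma bonds would replace two pi bonds and that the reaction would lie strongly on the product side. The forecaster expected the quaternary C4 and the ring formed to keep back part of that gain.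

A number needs its terms fixed first. The setting, unless another is named: electronic energy, ωB97M-V/def2-TZVP//B3LYP-D3(BJ)/def2-SVP, the gas phase, with a barrier measured from the separated molecules. How high, then, is the saddle point? The calculation finds a 10.2 kcal/mol barrier above the separated molecules, in electronic energy at ωB97M-V/def2-TZVP//B3LYP-D3(BJ)/def2-SVP in the gas phase. The blind forecast of 17.0 kcal/mol for the barrier in electronic energy above the separated molecules at ωB97M-V/def2-TZVP//B3LYP-D3(BJ)/def2-SVP in the gas phase turned out 6.8 kcal/mol too high.

Is that bare electronic figure the one to trust? Zero-point energy is the next term to ask about, and with it the saddle point stands at an 11.3 kcal/mol barrier above the separated molecules, in electronic energy with zero-point energy at ωB97M-V/def2-TZVP//B3LYP-D3(BJ)/def2-SVP in the gas phase. Enthalpy comes next, with a 10.8 kcal/mol barrier above the separated molecules, in enthalpy at ωB97M-V/def2-TZVP//B3LYP-D3(BJ)/def2-SVP in the gas phase. Going from electronic energy to enthalpy at B3LYP-D3(BJ)/def2-SVP in the gas phase moves the barrier, counted from the separated molecules, by 0.6 kcal/mol: the two values count as about the same. Free energy is the next question, and the answer is a 24.3 kcal/mol barrier above the separated molecules, in free energy (harmonic, 1 atm) at ωB97M-V/def2-TZVP//B3LYP-D3(BJ)/def2-SVP in the gas phase. Going from electronic energy to free energy (harmonic, 1 atm) at B3LYP-D3(BJ)/def2-SVP in the gas phase raises the barrier, counted from the separated molecules, by 14.1 kcal/mol.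

What of the soft vibrations? The treatment of low modes after Grimme places each vibration's entropy between that of a harmonic oscillator and that of a free rotor, the closer to the rotor the softer the vibration, while zero-point energy and enthalpy stay harmonic. With it the calculation has a 25.2 kcal/mol barrier above the separated molecules, in free energy (low modes after Grimme, 1 atm) at ωB97M-V/def2-TZVP//B3LYP-D3(BJ)/def2-SVP in the gas phase. The standard state remains to be asked about. With the other standard state, the harmonic treatment brings a 22.4 kcal/mol barrier above the separated molecules, in free energy (harmonic, 1 M) at ωB97M-V/def2-TZVP//B3LYP-D3(BJ)/def2-SVP in the gas phase, and the low-mode treatment brings a 23.3 kcal/mol barrier above the separated molecules, in free energy (low modes after Grimme, 1 M) at ωB97M-V/def2-TZVP//B3LYP-D3(BJ)/def2-SVP in the gas phase.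

Where does the count start? The reactant end of the path offers a second zero, and the saddle point stands at an 18.2 kcal/mol barrier above the complex of the two partners, in electronic energy at ωB97M-V/def2-TZVP//B3LYP-D3(BJ)/def2-SVP in the gas phase. The low-mode treatment from that zero brings a 19.5 kcal/mol barrier above the complex of the two partners, in free energy (low modes after Grimme, 1 atm) at ωB97M-V/def2-TZVP//B3LYP-D3(BJ)/def2-SVP in the gas phase. Counted from the complex of the two partners the barrier in electronic energy at B3LYP-D3(BJ)/def2-SVP in the gas phase is 9.8 kcal/mol higher than counted from the separated molecules. Keep basis-set superposition in mind: with a double-zeta basis, partners that sit close use each other's basis functions, so the complex and the saddle point both come out a few kcal/mol too low relative to the separated molecules.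

Where does the step lead? The path has a reaction energy that comes to -54.4 kcal/mol between the minima at the two ends of the path, in electronic energy at ωB97M-V/def2-TZVP//B3LYP-D3(BJ)/def2-SVP in the gas phase. The same path also has a reaction energy that comes to -49.5 kcal/mol between the minima at the two ends of the path, in electronic energy at B3LYP-D3(BJ)/def2-SVP in the gas phase. The two sides show a reaction energy that comes to -62.3 kcal/mol between the separate, relaxed molecules of the two sides, in electronic energy at ωB97M-V/def2-TZVP//B3LYP-D3(BJ)/def2-SVP in the gas phase. The blind forecast of -50.0 kcal/mol for the reaction energy in electronic energy between the separate, relaxed molecules of the two sides at ωB97M-V/def2-TZVP//B3LYP-D3(BJ)/def2-SVP in the gas phase turned out 12.3 kcal/mol too high.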